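Let us take this case slowly, and begin with what the forecaster could see and what it had no sight of. It saw the drawn structures, the list of bonds that change, and the question. It saw no energy, no distance and no bond order.

Here is the step: `C/[C:5](N[CH:7]=[O:8])=[CH:3]\N>>C[C:5]12N[CH:7]1[O:8][CH:3]2N`. What can you read off the drawing yourself? The reactant `C/[C:5](=[CH:3]\N)N[CH:7]=[O:8]` is an open chain. C5 carries a methyl group and a nitrogen, and that nitrogen carries the formyl carbon C7 with its oxygen O8. C3 carries an amino group. In the product `C[C:5]12N[CH:7]1[O:8][CH:3]2N` there are two new bonds: C5-C7 forms and C3-O8 forms. The nitrogen already joins C5 to C7, so the new carbon-carbon bond closes a ring of three atoms. C5, C7, O8 and C3 make up a ring of four atoms, and the two rings share one edge. C5-C3 drops to a single bond. C7-O8 drops to a single bond as well. No bond is broken outright.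

How did the forecaster go on from there? The forecaster reasoned that two small fused rings built from two double bonds should make the product costly. From that cost it expected a transition state lying near the product. The forecaster argued that a four-centre addition of one double bond across another would have no helpful orbital route. It also thought that the pairing of atoms would run against their natural polarity (probably a mistake, since the amino group should make C5 the nucleophilic partner for the electrophilic C7), so the climb should exceed that of ordinary pericyclic steps. On the geometry, it expected both new bonds to be already fairly short at the saddle point. The forecaster pictured the carbon-carbon contact as the longer of the two, because it mistakenly thought that the carbon-oxygen bond closes the tighter edge, when it is the carbon-carbon bond that closes the smaller ring.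

Now to the calculation, starting with geometry. What does the new carbon-carbon bond look like at the top of the path? The calculation gives a C5-C7 distance of 1.58 Å at the transition state, and the forecast of 2.05 Å for C5-C7 was 0.47 Å too long. For the finished bond it gives a C5-C7 distance of 1.47 Å at the product end of the path.

And the carbon-oxygen contact? There the calculation gives a C3-O8 distance of 2.20 Å at the transition state, and the forecast of 1.85 Å for C3-O8 was 0.35 Å too short. The finished bond shows a C3-O8 distance of 1.49 Å at the product end of the path.

Distances are one measure; you can also ask how far each bond has come. A word on conventions: charges are IAO charges and bond orders are Wiberg bond orders in the IAO basis, at B3LYP-D3(BJ)/def2-SVP. By that count, C5-C7 has made 77% of its change in bond order at the transition state, while C3-O8 has made 25% of its change in bond order. As an average, the two forming bonds have made 51% of their change in bond order on average. On where the saddle point lies along the path: the blind forecast that the transition state would be late does not hold: the saddle point is central.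

What remains is the height of the climb. The convention is this: unless something else is named, an energy here is an electronic energy at M06-2X/def2-TZVP on geometries from B3LYP-D3(BJ)/def2-SVP in the gas phase, and a barrier is counted from the minimum at the reactant end of the path. From end to end, the calculation gives a reaction energy of 42.2 kcal/mol in electronic energy between the minima at the two ends of the path at M06-2X/def2-TZVP//B3LYP-D3(BJ)/def2-SVP in the gas phase. How high is the top? The calculation gives a 73.3 kcal/mol barrier in electronic energy above the minimum at the reactant end of the path at B3LYP-D3(BJ)/def2-SVP in the gas phase. A second functional gives a 67.5 kcal/mol barrier in electronic energy above the minimum at the reactant end of the path at ωB97M-V/def2-TZVP//B3LYP-D3(BJ)/def2-SVP in the gas phase. The third gives a 69.3 kcal/mol barrier in electronic energy above the minimum at the reactant end of the path at M06-2X/def2-TZVP//B3LYP-D3(BJ)/def2-SVP in the gas phase. On that figure: the blind forecast of 64.0 kcal/mol for the barrier in electronic energy above the minimum at the reactant end of the path at M06-2X/def2-TZVP//B3LYP-D3(BJ)/def2-SVP in the gas phase was 5.3 kcal/mol too low.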